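I start from the drawing: `CC(C)Oc1ccc[n:2]c1.C[C:1](=[O:6])[O:5][OH:7]>>CC(C)Oc1ccc[n+:2]([O-:7])c1.C[C:1]([OH:6])=[O:5]`. N2 sits in a six-membered ring and carries no substituent. One ring carbon stands between N2 and the carbon bearing the isopropoxy group. O7 carries H7 and is bonded to O5. O5 is bonded to C1, and C1 carries a methyl group and the double bond to O6. As drawn, from left to right, this step is an oxidation of a pyridine at nitrogen to its N-oxide by a peracid.

Now the ledger. N2-O7 forms and H7-O6 forms. O7-H7 breaks and O7-O5 breaks. C1-O6 drops to a single bond and O5-C1 rises to a double bond.

From the structures one would expect the lone pair of N2 to attack O7 while H7 swings over to O6. The forecaster reasoned that no charged intermediate would have to form. The forecaster judged the oxygen-oxygen bond weak and N2 a good nucleophile. The forecaster reasoned that the isopropoxy group should raise the nucleophilicity of N2 slightly. It expected a barrier a little below that of a bare pyridine. The forecaster thought that turning a peracid into a carboxylic acid should be strongly favourable. It reasoned that the new nitrogen-oxygen bond would be stronger than the peroxide bond lost. It expected a strongly downhill step.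

Now I need the height. Unless something else is named, an energy here is an electronic energy at ωB97M-V/def2-TZVP on geometries from B3LYP-D3(BJ)/def2-SVP in the gas phase and a barrier is counted from the separated molecules. The calculation finds a barrier that comes to 21.5 kcal/mol in electronic energy above the separated molecules at ωB97M-V/def2-TZVP//B3LYP-D3(BJ)/def2-SVP in the gas phase. On the height of that climb, the blind forecast of 16.0 kcal/mol for the barrier in electronic energy above the separated molecules at ωB97M-V/def2-TZVP//B3LYP-D3(BJ)/def2-SVP in the gas phase proved 5.5 kcal/mol too low.

I keep the saddle point and change the kind of energy. Zero-point energy comes next, with a barrier that comes to 21.2 kcal/mol in electronic energy with zero-point energy above the separated molecules at ωB97M-V/def2-TZVP//B3LYP-D3(BJ)/def2-SVP in the gas phase. Enthalpy gives a barrier that comes to 21.4 kcal/mol in enthalpy above the separated molecules at ωB97M-V/def2-TZVP//B3LYP-D3(BJ)/def2-SVP in the gas phase. Free energy brings a barrier that comes to 31.0 kcal/mol in free energy (harmonic, 1 atm) above the separated molecules at ωB97M-V/def2-TZVP//B3LYP-D3(BJ)/def2-SVP in the gas phase. The Grimme treatment of low modes gives a barrier that comes to 33.3 kcal/mol in free energy (low modes after Grimme, 1 atm) above the separated molecules at ωB97M-V/def2-TZVP//B3LYP-D3(BJ)/def2-SVP in the gas phase.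

The standard state of a dissolved species is the fixed reference concentration at which its free energy is counted. Harmonic free energy at that state gives a barrier that comes to 29.1 kcal/mol in free energy (harmonic, 1 M) above the separated molecules at ωB97M-V/def2-TZVP//B3LYP-D3(BJ)/def2-SVP in the gas phase. With low modes after Grimme, that state gives a barrier that comes to 31.4 kcal/mol in free energy (low modes after Grimme, 1 M) above the separated molecules at ωB97M-V/def2-TZVP//B3LYP-D3(BJ)/def2-SVP in the gas phase.

Next I hold the geometries and change the level. One set of structures, the saddle point and the minima on both sides as optimised at B3LYP-D3(BJ)/def2-SVP, gives a barrier in electronic energy above the separated molecules in the gas phase of 11.1 kcal/mol at B3LYP-D3(BJ)/def2-SVP, 12.2 kcal/mol at B3LYP-D3(BJ)/def2-TZVP, 16.1 kcal/mol at PBE0-D3(BJ)/def2-TZVP, 19.5 kcal/mol at ωB97X-D/def2-SVP and 21.5 kcal/mol at ωB97M-V/def2-TZVP. I take the shifts one at a time. Set against B3LYP-D3(BJ)/def2-SVP, B3LYP-D3(BJ)/def2-TZVP//B3LYP-D3(BJ)/def2-SVP raises the barrier, counted from the separated molecules, by 1.1 kcal/mol; both barriers are in electronic energy in the gas phase. Set against B3LYP-D3(BJ)/def2-SVP, PBE0-D3(BJ)/def2-TZVP//B3LYP-D3(BJ)/def2-SVP raises the barrier, counted from the separated molecules, by 5.0 kcal/mol; both barriers are in electronic energy in the gas phase. Set against B3LYP-D3(BJ)/def2-SVP, ωB97X-D/def2-SVP//B3LYP-D3(BJ)/def2-SVP raises the barrier, counted from the separated molecules, by 8.4 kcal/mol; both barriers are in electronic energy in the gas phase.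

I add the solvent shifts last. At B3LYP-D3(BJ)/def2-SVP, in electronic energy, a conductor-like polarizable continuum model of acetonitrile in place of the gas phase lowers the barrier, counted from the separated molecules, by 4.4 kcal/mol. At B3LYP-D3(BJ)/def2-SVP, in electronic energy, the SMD (solvation model based on density) continuum model of acetonitrile in place of the gas phase lowers the barrier, counted from the separated molecules, by 3.1 kcal/mol. The other solvent comes next. At B3LYP-D3(BJ)/def2-SVP, in electronic energy, a conductor-like polarizable continuum model of toluene in place of the gas phase lowers the barrier, counted from the separated molecules, by 2.4 kcal/mol. At B3LYP-D3(BJ)/def2-SVP, in electronic energy, the SMD (solvation model based on density) continuum model of toluene in place of the gas phase lowers the barrier, counted from the separated molecules, by 1.9 kcal/mol.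

Where does the step lead? The step carries a -30.6 kcal/mol reaction energy in electronic energy between the minima at the two ends of the path at ωB97M-V/def2-TZVP//B3LYP-D3(BJ)/def2-SVP in the gas phase. The same minima show a -34.4 kcal/mol reaction energy in electronic energy between the minima at the two ends of the path at B3LYP-D3(BJ)/def2-SVP in the gas phase. The calculation closes with a -22.3 kcal/mol reaction energy in electronic energy between the separate, relaxed molecules of the two sides at ωB97M-V/def2-TZVP//B3LYP-D3(BJ)/def2-SVP in the gas phase. The blind forecast of -47.0 kcal/mol for the reaction energy in electronic energy between the separate, relaxed molecules of the two sides at ωB97M-V/def2-TZVP//B3LYP-D3(BJ)/def2-SVP in the gas phase proved 24.7 kcal/mol too low.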